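`O=[C:9]1[CH2:3][C@:6](c2ccccc2F)(C(F)(F)F)[O:4]1`

An ortho-fluorophenyl group and a trifluoromethyl group sit on C6, a carbonyl oxygen sits on C9, and two hydrogens sit on C3 in the reaction `O=[C:9]1[CH2:3][C@:6](c2ccccc2F)(C(F)(F)F)[O:4]1>>O=[C:9]=[O:4].Fc1ccccc1[C:6](C(F)(F)F)=[CH2:3]`. The step drawn here, read from left to right, is a loss of carbon dioxide from a beta-lactone ([2+2] cycloreversion to an alkene). The reactant `O=[C:9]1[CH2:3][C@:6](c2ccccc2F)(C(F)(F)F)[O:4]1` is a single molecule built around a four-membered ring, whose members run C9, C3, C6, O4 and back to C9. C9 is the carbonyl carbon of a cyclic ester: it is bonded to the ring oxygen O4, to the methylene carbon C3 and to its carbonyl oxygen, which carries no label and keeps its double bond to C9. O4 links C9 to C6. C3 is the methylene link between C9 and C6. C6 bears four different groups, namely O4, C3, the aryl ring and the trifluoromethyl group, and it is drawn as a stereocentre. On the aryl ring, the fluorine stands on the carbon next to the one bonded to C6. The aryl ring and the trifluoromethyl group carry no labelled atom, and both remain bonded to C6 through the step. All four bonds of the ring change. C3-C9 breaks and C6-O4 breaks, and these two bonds lie on opposite edges of the ring. C3-C6 rises to a double bond, and O4-C9 rises to a double bond. Two molecules result: `O=[C:9]=[O:4]`, in which C9 now bears two double bonds to oxygen, and the alkene `[CH2:3]=[C:6](c1ccccc1F)C(F)(F)F`, in which C6 bears the aryl and trifluoromethyl groups and C3 is a methylene end. The geometries come from B3LYP-D3(BJ)/def2-SVP; the barriers, electronic energies in the gas phase, count from the reactant at its lowest located minimum. This step's barrier is 39.7 kcal/mol at B3LYP/def2-SVP and 38.8 kcal/mol at B3LYP-D3(BJ)/def2-SVP: it moves by -0.9 kcal/mol. That move has a median of -0.8 kcal/mol in its class (167 steps computed alike) and runs from -1.3 kcal/mol to -0.5 kcal/mol in eight of ten: this step lies inside that span. For a next step of this class computed alike: add the class's median to the barrier at B3LYP/def2-SVP and allow for 0.5 kcal/mol: in eight of ten or more of these steps the sum lay that near the barrier at B3LYP-D3(BJ)/def2-SVP. For this step too the sum came within the allowance: 38.9 kcal/mol, 0.1 kcal/mol from its barrier at B3LYP-D3(BJ)/def2-SVP; taken as it is, the barrier at B3LYP/def2-SVP misses that at B3LYP-D3(BJ)/def2-SVP by 0.9 kcal/mol; this step is one of the 167 steps counted. This step's barrier is better taken from ωB97M-V/def2-TZVP, which on the same geometries gives 47.3 kcal/mol.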